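Start with the bonds, and keep your eye on the labels. In `C[C:3]1([O:6]N)[O:1][CH:5]1N` three atoms, C3, O1 and C5, make up a ring. C3 also carries a methyl group and the oxygen O6, which in turn bears an amino group. C5 carries an amino group and a hydrogen. Now look at the product, `C[C:3](=[O:1])[CH:5](N)[O:6]N`. What has to happen? C5-O6 forms. C5-O1 breaks, so the ring opens. C3-O6 breaks, and C3-O1 rises to a double bond. In words: O6 leaves C3 and arrives at the neighbouring carbon C5, while O1 lets go of C5 and stays on C3 as a carbonyl oxygen. Written out whole, the step is `C[C:3]1([O:6]N)[O:1][CH:5]1N>>C[C:3](=[O:1])[CH:5](N)[O:6]N`.

Which atoms take part at the saddle point? C3, O6, C5 and O1, and there the reacting atoms form a ring of four atoms.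

Where do the geometries come from? The saddle point and the minima on both sides of it were optimised at B3LYP-D3(BJ)/def2-SVP in the gas phase. Every other level you meet below is a single point on those same structures.

You now have two questions. How high is the climb to this saddle point? And how much does that answer move when the level is changed while the structures stay as they are?

Before any energy, a word on conventions: unless something else is named, an energy here is an electronic energy at B3LYP-D3(BJ)/def2-SVP in the gas phase, and a barrier is counted from the minimum at the reactant end of the path.

For the climb, the calculation gives a 22.7 kcal/mol barrier in electronic energy above the minimum at the reactant end of the path at B3LYP-D3(BJ)/def2-SVP in the gas phase. For the step as a whole it gives a reaction energy of -18.6 kcal/mol in electronic energy between the minima at the two ends of the path at B3LYP-D3(BJ)/def2-SVP in the gas phase.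

What happens when you take the dispersion term away? The calculation then gives a 23.5 kcal/mol barrier in electronic energy above the minimum at the reactant end of the path at B3LYP/def2-SVP//B3LYP-D3(BJ)/def2-SVP in the gas phase, and beside it stands a reaction energy of -18.1 kcal/mol in electronic energy between the minima at the two ends of the path at B3LYP/def2-SVP//B3LYP-D3(BJ)/def2-SVP in the gas phase. As for the size of that change, at B3LYP-D3(BJ)/def2-SVP, in electronic energy, the D3(BJ) dispersion term moves the barrier, counted from the minimum at the reactant end of the path, by 0.9 kcal/mol, which counts as about the same.

Now the third level on the same structures. Here the calculation gives a 29.5 kcal/mol barrier in electronic energy above the minimum at the reactant end of the path at M06-2X/def2-TZVP//B3LYP-D3(BJ)/def2-SVP in the gas phase, and for the two ends of the path a reaction energy of -15.4 kcal/mol in electronic energy between the minima at the two ends of the path at M06-2X/def2-TZVP//B3LYP-D3(BJ)/def2-SVP in the gas phase. How does that barrier stand against the one you began with? The calculation says that, set against B3LYP-D3(BJ)/def2-SVP, M06-2X/def2-TZVP//B3LYP-D3(BJ)/def2-SVP raises the barrier, counted from the minimum at the reactant end of the path, by 6.9 kcal/mol, both in electronic energy in the gas phase.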